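Two paths leave the same starting structure, a four-membered ring ketone: one runs as `O=[C:6]1[CH:1]=[C:7](C(F)(F)F)[C@@H:8]1OC(F)(F)F>>O=[C:6]=[CH:1]/[C:7](C(F)(F)F)=[CH:8]/OC(F)(F)F` and ends at the Z-alkene, the other runs as `O=[C:6]1[CH:1]=[C:7](C(F)(F)F)[C@H:8]1OC(F)(F)F>>O=[C:6]=[CH:1]/[C:7](C(F)(F)F)=[CH:8]\OC(F)(F)F` and ends at the E-alkene. The two drawings of the ring ketone are mirror images, but either enantiomer can take either path. Walk round the ring atom by atom. C6 is the carbonyl carbon. C1 bears one hydrogen and is double-bonded to C7. C7 carries the trifluoromethyl group. C8 carries a hydrogen and the trifluoromethoxy group, and it is bonded to C6 as well.

In the bonds, the two paths read alike. C6-C8 breaks, and the ring is gone in both products. No bond forms in the drawing; the rest is a shift of double bonds. C6-C1 rises to a double bond, C7-C8 rises to a double bond, and C1-C7 drops to a single bond. The carbonyl oxygen stays on C6, the trifluoromethyl group stays on C7, and the trifluoromethoxy group stays on C8. What tells the two paths apart is the name of the new double bond at C7-C8: Z-alkene on one path, E-alkene on the other.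

A chemist looking at these two drawings has a handful of plain questions. How long is C6-C8 at each transition state? How far has that bond come in its change? How high is each barrier? Where does each transition state stand on its path?

Begin with the bond that breaks. The bond orders are of Wiberg's kind, in the IAO basis, at B3LYP-D3(BJ)/def2-SVP. On the way to the first product, the opening ring has a C6-C8 distance of 2.08 Å at the Z-alkene transition state, and C6-C8 has made 55% of its change in bond order. Turning to the other product, the optimised structure has a C6-C8 distance of 2.14 Å at the E-alkene transition state, and C6-C8 has made 60% of its change in bond order.

Now for the heights of the two barriers: unless the sentence names something else, read every energy as electronic energy at ωB97M-V/def2-TZVP on geometries from B3LYP-D3(BJ)/def2-SVP in the gas phase and every barrier as measured from the reactant at its lowest located minimum. Set side by side, going from the E-alkene path to the Z-alkene path lowers the barrier in electronic energy above the reactant at its lowest located minimum at ωB97M-V/def2-TZVP//B3LYP-D3(BJ)/def2-SVP in the gas phase by 9.8 kcal/mol, from 35.0 kcal/mol to 25.2 kcal/mol. On that gap, the Z-alkene path is favoured over the E-alkene path, of the paths computed. Read on the energies of the method that supplied the geometries, the barrier in electronic energy above the reactant at its lowest located minimum at B3LYP-D3(BJ)/def2-SVP in the gas phase on the E-alkene path, 31.9 kcal/mol, is higher than that on the Z-alkene path, 21.9 kcal/mol.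

The two products are the next thing to compare: the reaction energy in electronic energy between the reactant and the product, each at its lowest located minimum at ωB97M-V/def2-TZVP//B3LYP-D3(BJ)/def2-SVP in the gas phase on the Z-alkene path, -2.5 kcal/mol, is higher than that on the E-alkene path, -7.7 kcal/mol.

Back to the two saddle points, one question at a time. Where does each stand on its path? The Z-alkene transition state is central, and the E-alkene transition state is late. How far has the breaking bond come on each path, side by side? The share of its change in bond order that C6-C8 has made at the E-alkene transition state, 60%, and that at the Z-alkene transition state, 55%, are about the same. And the distances themselves? C6-C8 at the Z-alkene transition state, 2.08 Å, is shorter than that bond at the E-alkene transition state, 2.14 Å.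

Does the barrier go along with the C6-C8 distance at the transition state?

In this pair the lower barrier in electronic energy above the reactant at its lowest located minimum at ωB97M-V/def2-TZVP//B3LYP-D3(BJ)/def2-SVP in the gas phase goes with the shorter C6-C8 distance at the transition state.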